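`C[O:3][C:8][CH2:9]c1cccnc1`

The bonds that have to be made and broken are the two bonds to H9 in `C[O:3][C:8][CH2:9]c1cccnc1>>C[O:3]/[CH:8]=[CH:9]\c1cccnc1`. H9-C8 forms. H9-C9 breaks. As drawn, from left to right, this step is a 1,2-shift of hydrogen in a singlet carbene.

The carbene centre of the reactant `C[O:3][C:8][CH2:9]c1cccnc1` is C8, a carbon drawn with two bonds and no hydrogen. Its two partners are O3 and C9. O3 belongs to a methoxy group, and its other bond goes to the methyl carbon, which bears no label. C9 is a methylene carbon with four partners: C8, H9, a further hydrogen without a label, and a pyridine ring. That ring is six-membered and holds one nitrogen. The ring carbon joined to C9 is separated from the ring nitrogen by one ring carbon. No atom in either structure carries a formal charge. The methyl group and the pyridine ring are drawn alike on both sides of the arrow, and none of their own bonds stands among those that change.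

C8 and C9 are directly bonded, so H9 changes partner within one pair of neighbouring atoms: it is bonded to C9 on the left of the arrow and to C8 on the right. O3-C8 is drawn as a single bond on both sides, and the drawing gives it no change.

The product `C[O:3]/[CH:8]=[CH:9]\c1cccnc1` has a new double bond between C8 and C9, and a hydrogen on the former carbene centre. C8 now bears O3, the former H9 and C9, while C9 bears the pyridine ring and one hydrogen. As drawn, the methoxy group and the ring stand cis across the new double bond.

In this class one molecule passes through the saddle point; level, geometries and harmonic frequencies: B3LYP-D3(BJ)/def2-SVP; an ideal gas, 298.15 K, 1 atm; barriers count from the reactant at its lowest located minimum. From electronic to Gibbs free energy a barrier adds three changes: zero-point energy, thermal enthalpy, and entropy times minus the temperature. A correction of -2.6 kcal/mol leads from 23.4 kcal/mol in electronic energy to 20.8 kcal/mol in free energy. 117 reactions counted for the class: a median correction of -1.6 kcal/mol, four in five between -2.6 kcal/mol and -0.8 kcal/mol; here it lies at the lower end of that range. Among these reactions a correction of -1.6 kcal/mol brought the electronic barrier to the one in free energy, within a margin of 1.0 kcal/mol, in at least four cases in five. Here: 21.8 kcal/mol with the median correction, 20.8 kcal/mol by the calculation: 1.0 kcal/mol apart, inside the margin.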